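How far along its path does the saddle point lie when the two ketenes in `C[CH:9]=[C:3]=O.CC=[C:6]=[O:2]>>C/C=[C:6]1/[C@H:9](C)[C:3](=O)[O:2]1` combine, and does this step go with its class?

Start with the bonds that have to be made and broken. C9-C6 forms, and C3-O2 forms. Nothing drawn breaks outright: C9-C3 drops to a single bond, and C6-O2 drops to a single bond. The step drawn here, read from left to right, is a [2+2] cycloaddition of two ketenes to a 4-alkylidene beta-lactone (the diketene type).

Now take the two molecules in turn. They are the same compound, a ketene with a methyl group on its end carbon, and the labels give them different roles. In `C[CH:9]=[C:3]=O`, C9 is the end carbon, carrying the methyl group and one hydrogen. C3 is the inner ketene carbon, double-bonded to C9 and to an oxygen that has no label. In `CC=[C:6]=[O:2]`, C6 is the inner ketene carbon and O2 is its oxygen. The end carbon of this molecule has no label, and it carries a methyl group and one hydrogen.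

Next, follow the atoms into the product. The product `C/C=[C:6]1\[O:2][C:3](=O)[C@H:9]1C` holds a four-membered ring. Going round that ring you meet C9, C3, O2 and C6, and then C9 again. Each ring bond is one of the four bonds that change in this step.

What does each reacting atom bear at the end? C9 is a ring carbon with its hydrogen and its methyl group, and it is a stereocentre as drawn. C3 is the carbonyl carbon of the lactone, and its unlabelled oxygen is the carbonyl oxygen. O2 is the ring oxygen, bonded to C3 and to C6. C6 stays doubly bonded to the unlabelled carbon, so that double bond now stands outside the ring as an ethylidene group, with its methyl group on the carbon next to C6. One molecule thus reacts across its carbon-carbon double bond, C9-C3, and the other across its carbon-oxygen double bond, C6-O2.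

At B3LYP-D3(BJ)/def2-SVP in the gas phase: electronic energies, counted from the complex of the two partners; a bond's progress is the share made of its change in Wiberg bond order between the path's two ends. The step has a barrier of 20.4 kcal/mol and a reaction energy of -29.0 kcal/mol. The saddle point in numbers: C9-C6 1.69 Å (bond order 0.67) and C3-O2 2.45 Å (bond order 0.13). 40%: so far, on the mean, the two forming bonds have come at the saddle point; over 251 steps of the class, computed alike, the median is 33%, and the middle eight tenths run from 26% to 44%: this step lies inside that span. Halved at the median of their reaction energies, -30.8 kcal/mol, these steps show a median of 28% at the saddle points of the more downhill half and of 39% in the other half: in this class the bonds have come less far at the saddle points of the more downhill steps; this step is of the less downhill half. Its class beside two others computed alike, in the order of their median reaction energies; each gives that median and the median of how far the bonds have come at the saddle points: a 1,3-dipolar cycloaddition of an azimine to an alkyne, 158 steps: -51.5 kcal/mol, 30%; this step's class, 251 steps: -30.8 kcal/mol, 33%; a 1,3-dipolar cycloaddition of nitrous oxide to an alkene, 71 steps: +0.9 kcal/mol, 42%. Over the steps of this step's class the bond in C9-C6's place is the further along at the saddle point in 97 of every 100, the one in C3-O2's place in 0; in 3 the two are level or no call can be made; in this step C9-C6 is the further along. Eight of ten or more of the steps of this step's class keep within 11 points of its median; allow for as much on a next step of the class; less far the more downhill that next step is. At the more reliable ωB97M-V/def2-TZVP the median reaction energy for the 1,3-dipolar cycloaddition of nitrous oxide to an alkene would be about -5 kcal/mol in place of +0.9 kcal/mol, so over half of the steps counted for it are downhill, not uphill.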